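`Fc1ccccc1[C:6]#[N+:1][O-:4].COC[C:5]#[CH:8]>>COC[c:5]1[c:6](-c2ccccc2F)[n:1][o:4][cH:8]1`

`Fc1ccccc1[C:6]#[N+:1][O-:4].FC(F)(F)[C:5]#[CH:8]>>Fc1ccccc1-[c:6]1[n:1][o:4][cH:8][c:5]1C(F)(F)F`

The two reactions drawn here belong to one class: read from left to right, each is a 1,3-dipolar cycloaddition of a nitrile oxide to an alkyne.

The single change between the two structures is the group on C5 of the alkyne: a methoxymethyl group in the methoxymethyl member, a trifluoromethyl group in the trifluoromethyl member. In the methoxymethyl group, a methylene carbon bonded to C5 carries an oxygen atom, which in turn carries a methyl group; in the trifluoromethyl group, the carbon bonded to C5 carries three fluorine atoms. The other reactant is the same in both members: a nitrile oxide with the chain C6, N1, O4, formally positive at N1 and negative at O4, and with C6-N1 drawn as a triple bond. C6 carries a phenyl ring, with a fluorine atom on the ring carbon next to the one bonded to C6. The alkyne is terminal: C5 and C8 are joined by a triple bond, and C8 carries a hydrogen atom. In both members two bonds form, C6-C5 and O4-C8, and as drawn no bond breaks. C6-N1 and C5-C8 are double bonds in the drawn product. The changed group stands directly on C5, an atom of the new bond C6-C5, and none of the bonds within it changes. Each product is an isoxazole, a ring of five atoms in the sequence C5, C6, N1, O4, C8, with the fluorophenyl ring on C6, the changed group on C5 and hydrogen on C8.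

No lower barrier is named where the two lie within 1.0 kcal/mol; either member's barrier starts from the separated molecules; all barriers here are electronic energies from one level, B3LYP-D3(BJ)/def2-SVP; the energies in both media rest on the geometries optimised in the gas phase.

In the gas phase the barrier is 8.3 kcal/mol for the methoxymethyl member and 6.7 kcal/mol for the trifluoromethyl member, a gap of 1.6 kcal/mol with the trifluoromethyl member as the lower.

The methoxymethyl member's barrier stands at 10.9 kcal/mol and the trifluoromethyl member's at 8.7 kcal/mol in a conductor-like polarizable continuum model of acetonitrile; the gap is 2.2 kcal/mol, and the lower barrier is the trifluoromethyl member's.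

Going from the gas phase to the conductor-like model of acetonitrile, the barrier of the methoxymethyl member moves by +2.6 kcal/mol, that of the trifluoromethyl member by +2.0 kcal/mol; the gap between the two, counted as the trifluoromethyl member's barrier less the methoxymethyl member's, changes from -1.6 kcal/mol to -2.2 kcal/mol, by 0.6 kcal/mol.

Among 244 counted pairs that 171 reactions of the class form, the same change of medium moves a barrier by 2.0 kcal/mol in the median and a pair's gap by 0.4 kcal/mol, sizes without sign; eight of ten gaps move by 0.9 kcal/mol or less; 130 of the pairs have a gap that is called in the gas phase: in the conductor-like model of acetonitrile the order is kept in 107 of these, turned round in none and too close to call in 23; this pair is one of those counted.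

For a further pair of this class, carry the gap over from the gas phase to the conductor-like model of acetonitrile unchanged and allow 0.9 kcal/mol, which covers eight cases of ten; a single barrier is another matter: its median move, 2.0 kcal/mol, is at least twice the gap's, 0.4 kcal/mol; what is counted is what the change of medium does to a pair's gap, not the error of the continuum model.

Here the gap moves by 0.6 kcal/mol, which is within the allowance of 0.9 kcal/mol; and the order stands: the lower barrier is the trifluoromethyl member's in the gas phase and in the conductor-like model of acetonitrile.

How often such an estimate holds was counted on some computed cases of the class; for further cases it may hold less often.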